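The case under discussion is drawn as `c1cc(/[CH:5]=[CH:2]\[CH2:1][O:9][CH:8]=[CH2:4])ccn1>>c1cc([C@H:5]([CH2:4][CH:8]=[O:9])[CH:2]=[CH2:1])ccn1`. On the left, a six-membered ring with one nitrogen atom carries the alkene carbon C5 at the ring carbon opposite that nitrogen. C5 is doubly bonded to C2, and the double bond is cis as drawn: the nitrogen ring on C5 and the methylene carbon C1 on C2 stand on the same side of it. C1 is bonded to the ether oxygen O9, and O9 is bonded to C8, which forms a vinyl group with its terminal methylene carbon C4. The reacting atoms therefore make an open chain of six, running C4, C8, O9, C1, C2, C5, with a double bond at each end and the oxygen third from the C4 end. This is an allyl vinyl ether, and of the six atoms C5 alone bears a group other than hydrogen.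

What does the right-hand structure demand? The two chain ends are joined: C4-C5 forms. The oxygen parts from the allyl fragment: O9-C1 breaks. O9 is bonded to two carbons on the left and to C8 alone on the right, where C8-O9 rises to a double bond and gives an aldehyde. C1-C2 rises to a double bond, so C1 becomes the terminal carbon of a new vinyl group. C4-C8 and C2-C5 each drop to a single bond. C5 now bears hydrogen, the nitrogen ring, C4 and that vinyl group, which makes it a stereocentre. The nitrogen ring stands unchanged on both sides, and the reaction is a Claisen rearrangement. At the saddle point the reacting atoms form a ring of six atoms, and its shape is a boat.

How high is the barrier to this reorganisation? Energies are electronic, at B3LYP-D3(BJ)/def2-SVP; the barrier is counted from the minimum at the reactant end of the path; each number in a solvent rests on single points at the gas-phase geometries and is set against the gas phase; 0.5 kcal/mol or less counts as about the same. The calculation gives the rearrangement a barrier of 33.5 kcal/mol in the gas phase. For acetonitrile, the conductor-like model lowers the barrier by 1.1 kcal/mol; SMD lowers it by 0.6 kcal/mol. For toluene, the conductor-like model lowers the barrier by 0.5 kcal/mol; SMD lowers it by 0.3 kcal/mol: both count as about the same as in the gas phase. Of the two solvents in the conductor-like model, acetonitrile gives the lower barrier, by 0.6 kcal/mol. By charge is meant the IAO charge. The labelled atoms are the six of the chain as drawn, namely the vinyl carbons C4 and C8, the ether oxygen O9, the methylene carbon C1 and the alkene carbons C2 and C5; at them C4-C5 forms, O9-C1 breaks, C8-O9 and C1-C2 rise to double bonds, and C4-C8 and C2-C5 drop to single bonds. At the transition state the labelled atoms bear 0.16 e more charge, signs aside, than at the reactant end of the path. In every 100 steps computed alike whose labelled atoms bear over 0.10 e more charge, signs aside, at the transition state, acetonitrile in the conductor-like model lowers the barrier in 64, raises it in 16 and leaves it about the same in 20: this step belongs to the 64 with the lower barrier; in SMD acetonitrile lowers this step's barrier.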